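Which bonds must be made and broken in `[CH:7]#[N+:2][O-:8].C/[CH:1]=[N:3]/C>>C[C@@H:1]1[O:8][N:2]=[CH:7][N:3]1C`, and what sits at the reacting atoms? The step drawn here, read from left to right, is a 1,3-dipolar cycloaddition of a nitrile oxide to an imine. Two bonds form, C7-N3 and O8-C1, and none breaks. The nitrile oxide `[CH:7]#[N+:2][O-:8]` has one hydrogen on C7 and a triple bond from C7 to N2; N2 carries the formal positive charge and O8 the formal negative one. In the imine `C/[CH:1]=[N:3]/C`, C1 carries a methyl group and a hydrogen, and N3 carries a methyl group. N3-C1 drops to a single bond. C7-N2 is a double bond in the product `C[C@@H:1]1[O:8][N:2]=[CH:7][N:3]1C`, which carries no formal charge. That product is a five-membered ring closed through C1, O8, N2, C7 and N3, and C1 is its one stereocentre. Barriers are heights above the separated molecules; every barrier here is an electronic energy at B3LYP-D3(BJ)/def2-SVP; every structure stays as optimised in the gas phase; a solvent model changes the energy alone. This step's barrier is 9.1 kcal/mol in the gas phase and 9.9 kcal/mol in a conductor-like polarizable continuum model of toluene, and the shift is +0.8 kcal/mol. Taking the 73 counted steps of the class together, the same change of medium shifts the barrier by +1.1 kcal/mol in the median, and by +0.4 kcal/mol to +1.7 kcal/mol in eight of ten; this step belongs to those counted and lies within that span. Should a further step of the class come up, the barrier in the conductor-like model of toluene is estimated as the one in the gas phase plus 1.1 kcal/mol, the margin being 0.7 kcal/mol, the farthest that the span runs from its median; the margin speaks of the shift alone and leaves open whether the continuum model is right; at 0.7 kcal/mol the margin is over half of the median's 1.1 kcal/mol: the rule says which way the barrier shifts rather than how far. This step's barrier by the rule is 9.1 kcal/mol plus 1.1 kcal/mol, which is 10.2 kcal/mol, beside 9.9 kcal/mol computed in the conductor-like model of toluene, so that 0.3 kcal/mol lies between the two, inside the margin; without the 1.1 kcal/mol of the rule the gap is 0.8 kcal/mol.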